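`Cl[c:1]1o[cH:3][cH:8][cH:2]1.COC(=O)[C:5](F)=[CH2:4]`

Chlorine sits on C1 of the furan ring in `Cl[c:1]1o[cH:3][cH:8][cH:2]1`, and hydrogen sits on C3 of that ring. The ring oxygen links C1 and C3, and the two carbons C2 and C8, each with its hydrogen, complete the five-membered ring. In `COC(=O)[C:5](F)=[CH2:4]`, C5 carries fluorine and a methoxycarbonyl group, and C4 is a methylene end.

The step as a whole is drawn as `Cl[c:1]1o[cH:3][cH:8][cH:2]1.COC(=O)[C:5](F)=[CH2:4]>>COC(=O)[C@:5]1(F)[C@@H:3]2O[C@@:1](Cl)([CH:2]=[CH:8]2)[CH2:4]1`. The step drawn here, read from left to right, is a Diels-Alder reaction.

Which bonds are new on the product side? C1-C4 forms and C3-C5 forms, each a carbon-carbon single bond between the two reactant molecules.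

Which double bonds are gone? C1-C2 drops to a single bond, C8-C3 drops to a single bond, and C4-C5 drops to a single bond.

What replaces them in the furan part? C2-C8 rises to a double bond, the one double bond of the new carbon ring.

What is the product? The single bicyclic molecule `COC(=O)[C@:5]1(F)[C@@H:3]2O[C@@:1](Cl)([CH:2]=[CH:8]2)[CH2:4]1` has a six-membered carbon ring through C1, C2, C8, C3, C5 and C4, and the oxygen bridges C1 and C3. C4 is now a methylene link between C1 and C5. C1, C3 and C5 each carry four different groups.

All energies are electronic energies in the gas phase; reaction energies are differences between the separate, relaxed molecules of the two sides; the geometries come from B3LYP-D3(BJ)/def2-SVP and stay the same at both levels. The reaction energy of this step is -12.4 kcal/mol at M06-2X/def2-TZVP, -17.0 kcal/mol at ωB97M-V/def2-TZVP; the shift is -4.6 kcal/mol. Over 4,069 counted steps of this class, the shift has a median of -2.7 kcal/mol, eight of ten from -4.1 kcal/mol to -1.8 kcal/mol; among those counted, this step lies under that span. As to a further step of the class, the estimate of the reaction energy at ωB97M-V/def2-TZVP is the value at M06-2X/def2-TZVP less 2.7 kcal/mol, usually to within 1.4 kcal/mol, as far as that span reaches from the median; the margin tells how well the one level can stand in for the other in this class, not how accurate either is. For this step the rule yields -12.4 kcal/mol less 2.7 kcal/mol, that is -15.1 kcal/mol, where ωB97M-V/def2-TZVP gives -17.0 kcal/mol, 1.9 kcal/mol away, outside the margin.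

How often such an estimate holds was counted on some computed cases of the class; for further cases it may hold less often.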